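The ring in which the bonds change holds five atoms, and the reaction as drawn shows them: `CC/[CH:2]=[N+:1](/C)[O-:8].COC(=O)[CH:6]=[CH2:7]>>CC[C@@H:2]1[N:1](C)[O:8][C@H:6](C(=O)OC)[CH2:7]1`. As drawn, from left to right, this step is a 1,3-dipolar cycloaddition of a nitrone to an alkene.

On the left, C2 carries the ethyl group and is doubly bonded to N1, which carries a methyl group and O8 with its negative charge. In the other partner, C6 carries the methoxycarbonyl group and C7 is the methylene end. Two bonds form, C2-C7 and O8-C6. C2-N1 and C7-C6 each drop to a single bond. The saddle point between the two ends is exo, with the ester carbonyl group s-cis to the reacting C7-C6 double bond. How high does it stand, and what does that height depend on?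

The setting, unless another is named: electronic energy, ωB97M-V/def2-TZVP//B3LYP-D3(BJ)/def2-SVP, the gas phase, with a barrier measured from the separated molecules. The calculation finds a barrier of 9.7 kcal/mol in electronic energy above the separated molecules at ωB97M-V/def2-TZVP//B3LYP-D3(BJ)/def2-SVP in the gas phase for this step.

What becomes of that number when the kind of energy changes? Zero-point energy comes in first, and the step then has a barrier of 11.2 kcal/mol in electronic energy with zero-point energy above the separated molecules at ωB97M-V/def2-TZVP//B3LYP-D3(BJ)/def2-SVP in the gas phase. Enthalpy comes next, with a barrier of 10.5 kcal/mol in enthalpy above the separated molecules at ωB97M-V/def2-TZVP//B3LYP-D3(BJ)/def2-SVP in the gas phase.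

Where does free energy place the same saddle point? The step stands at a barrier of 24.3 kcal/mol in free energy (harmonic, 1 atm) above the separated molecules at ωB97M-V/def2-TZVP//B3LYP-D3(BJ)/def2-SVP in the gas phase.

The vibrations can be treated in another way. The treatment of low modes after Grimme gives each vibration an entropy between that of a harmonic oscillator and that of a free rotor, the closer to the rotor the softer the vibration, while zero-point energy and enthalpy stay harmonic. With that treatment the step has a barrier of 24.9 kcal/mol in free energy (low modes after Grimme, 1 atm) above the separated molecules at ωB97M-V/def2-TZVP//B3LYP-D3(BJ)/def2-SVP in the gas phase.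

Which numbers belong to the other standard state? The harmonic form gives a barrier of 22.4 kcal/mol in free energy (harmonic, 1 M) above the separated molecules at ωB97M-V/def2-TZVP//B3LYP-D3(BJ)/def2-SVP in the gas phase. The low-mode form gives a barrier of 23.0 kcal/mol in free energy (low modes after Grimme, 1 M) above the separated molecules at ωB97M-V/def2-TZVP//B3LYP-D3(BJ)/def2-SVP in the gas phase.

So far every count has begun at the separated molecules. Where else can it begin? The two partners also form a complex, and that minimum stands at the reactant end of the path. The step then has a barrier of 16.4 kcal/mol in electronic energy above the complex of the two partners at ωB97M-V/def2-TZVP//B3LYP-D3(BJ)/def2-SVP in the gas phase. Its free-energy counterpart is a barrier of 19.5 kcal/mol in free energy (harmonic, 1 atm) above the complex of the two partners at ωB97M-V/def2-TZVP//B3LYP-D3(BJ)/def2-SVP in the gas phase.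

How far apart do the two zeros lie? Counted from the complex of the two partners the barrier in electronic energy at B3LYP-D3(BJ)/def2-SVP in the gas phase is 9.2 kcal/mol higher than counted from the separated molecules. Keep basis-set superposition in mind: with a double-zeta basis, partners that sit close use each other's basis functions, so the complex and the saddle point both come out a few kcal/mol too low relative to the separated molecules.

Where does the step lead? The path ends with a -23.4 kcal/mol reaction energy in electronic energy between the minima at the two ends of the path at ωB97M-V/def2-TZVP//B3LYP-D3(BJ)/def2-SVP in the gas phase. It also carries a -17.4 kcal/mol reaction energy in electronic energy between the minima at the two ends of the path at B3LYP-D3(BJ)/def2-SVP in the gas phase.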